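I start with what is drawn. The reactant is `[H]\N=C(N)/C(C)=N\C=C\N`, and with its labels it is `[H]\N=[C:7](N)/[C:9](C)=[N:3]\[CH:5]=[CH:8]\N`. C7 carries an imine nitrogen and an amino group. It is bonded to C9. C9 carries a methyl group and is doubly bonded to N3. N3 is singly bonded to C5, and C5 is doubly bonded to C8. C8 carries an amino group. The chain I care about runs C9, N3, C5, C8.

Now the product, `[H]/N=[C:7](/N)[CH:8](N)[CH:5]=[N+:3]=[C-:9]C`. C7 keeps its two nitrogens but now sits on C8. The bond C7-C8 forms. The bond C7-C9 breaks. The bond C5-C8 drops to a single bond. The bond C5-N3 rises to a double bond. N3 is drawn with a positive charge and C9 with a negative one. C8 now has four single bonds.

What would one say from the structures alone? The forecaster reasoned that the migrating bond and the unsaturated chain allow one continuous shift, so it expected a path without an intermediate. The forecaster judged the dipolar product to be costly, and it expected the reaction to cost energy overall. The forecaster concluded that the transition state should therefore look like the product. It expected the old bond at C7 to be largely gone there while the new bond would still be partial. The forecaster inferred that the breaking would come before the making. It also expected the barrier to be set by the travel of C7 across the chain and by the cost of the product.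

Now I walk the path. Two conventions come up front. For the energies, the level is B3LYP-D3(BJ)/def2-SVP in the gas phase and the energies are given in electronic energy, unless something else is named; a barrier is counted from the minimum at the reactant end of the path. For the bonds, by bond order is meant the Wiberg bond order in the IAO basis.

I look at C7 near the reactant end and ask where it stands between its two partners. In the calculation, at 24% of the stretch of the path in which the bonds change the electronic energy at B3LYP-D3(BJ)/def2-SVP in the gas phase is 41.5 kcal/mol above the minimum at the reactant end of the path, with C7-C8 at 1.99 Å (bond order 0.31), C7-C9 at 1.64 Å (0.87).

Next I want to know where each of the two bonds crosses its midpoint. C7-C8 is half changed at 36% of the stretch of the path in which the bonds change. C7-C9 is half changed at 57% of that stretch. On the sequence: the blind forecast that C7-C9 would change before C7-C8 along the path does not hold: along the path C7-C8 changes before C7-C9.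

Where is the top? The transition state comes at 60% of the stretch of the path in which the bonds change. As to its position, the blind forecast that the transition state would be late holds: judged by how far the bond changes have come, the transition state is late.

How high is it? The path's own top corresponds to a barrier in electronic energy above the minimum at the reactant end of the path at B3LYP-D3(BJ)/def2-SVP in the gas phase that comes to 57.4 kcal/mol. A single-point check on the same geometry yields a barrier in electronic energy above the minimum at the reactant end of the path at ωB97M-V/def2-TZVP//B3LYP-D3(BJ)/def2-SVP in the gas phase that comes to 59.1 kcal/mol. The blind forecast of 48.0 kcal/mol for the barrier in electronic energy above the minimum at the reactant end of the path at B3LYP-D3(BJ)/def2-SVP in the gas phase came out 9.4 kcal/mol too low.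

I go on to the product end and look at C7 again. There, at 97% of the stretch of the path in which the bonds change the electronic energy at B3LYP-D3(BJ)/def2-SVP in the gas phase is 46.8 kcal/mol above the minimum at the reactant end of the path, with C7-C8 at 1.58 Å (bond order 0.91), C7-C9 at 2.41 Å (0.08).

One question is left, the shape of the whole path. The blind forecast that the path would run in one stage holds: the path has a single stage.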